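The bonds to be made and broken are named by the atom labels of the drawn reaction, `CC(=O)c1ccc([C:9](=[O:3])[CH:4]=[C:2]=[O:1])cc1.[CH:8]#[CH:5]>>CC(=O)c1ccc(-[c:9]2[o:3][cH:8][cH:5][c:2](=[O:1])[cH:4]2)cc1`. The step drawn here, read from left to right, is a [4+2] cycloaddition of an alpha-oxoketene with an alkyne to a 4H-pyran-4-one. O3-C8 and C2-C5 are the two new bonds, and each joins an atom of the alpha-oxoketene to a carbon of the alkyne. The alpha-oxoketene `CC(=O)c1ccc([C:9](=[O:3])[CH:4]=[C:2]=[O:1])cc1` has a benzene ring with an acetyl group and, para to that group, a side chain. In this chain C9 bears O3 as a ketone oxygen and is bonded to C4, which carries one hydrogen and is double-bonded to C2, the ketene carbon that bears O1. The alkyne `[CH:8]#[CH:5]` is ethyne: C8 and C5 are joined by a triple bond, and each bears one hydrogen. The right side of the reaction holds a single molecule, `CC(=O)c1ccc(-[c:9]2[cH:4][c:2](=[O:1])[cH:5][cH:8][o:3]2)cc1`, which contains a six-membered ring. The atoms of that ring run O3, C8, C5, C2, C4, C9 and back to O3. O3, the ketone oxygen of the left side, is now the ring oxygen, bonded to C9 and C8. C2 is now a ring carbon bonded to C4, C5 and O1. C9 carries the benzene ring as a substituent of the new ring. The drawing breaks no bond outright. O3-C9 drops to a single bond, C4-C2 drops to a single bond, and C8-C5 becomes a double bond. C9-C4 rises to a double bond. Both levels are run on one set of geometries, from B3LYP-D3(BJ)/def2-SVP; a reaction energy is the difference between the separate, relaxed molecules of the two sides; the comparison is of electronic energies in the gas phase. From B3LYP/def2-SVP to B3LYP-D3(BJ)/def2-SVP this step's reaction energy goes from -59.8 kcal/mol to -64.5 kcal/mol: a shift of -4.7 kcal/mol. Within the class, over 277 counted steps, the shift has a median of -6.0 kcal/mol, eight of ten from -7.2 kcal/mol to -4.8 kcal/mol; this step is among those counted and lies over that span. On a further step of the class, the estimate of the reaction energy at B3LYP-D3(BJ)/def2-SVP is the value at B3LYP/def2-SVP less 6.0 kcal/mol, usually to within 1.2 kcal/mol, as far as that span reaches from the median; such a margin covers the move from one level to the other and says nothing of the error left at the second. For this step the rule yields -59.8 kcal/mol less 6.0 kcal/mol, that is -65.8 kcal/mol; the calculation at B3LYP-D3(BJ)/def2-SVP has -64.5 kcal/mol, 1.3 kcal/mol away, outside the margin.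

How often such an estimate holds was counted on some computed cases of the class; for further cases it may hold less often.

With the geometries unchanged, a better level, ωB97M-V/def2-TZVP, gives this step a reaction energy of -57.1 kcal/mol.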